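`C[CH:3]1[O:8]N[C:4](=O)[CH:6]1C`

C4-O8 forms, C6-C4 breaks and C3-O8 breaks in the reaction as drawn: `C[CH:3]1[O:8]N[C:4](=O)[CH:6]1C>>C/[CH:3]=[CH:6]\C.O=[C:4]1N[O:8]1`. A carbon-oxygen bond forms, a carbon-carbon bond breaks, a carbon-oxygen bond breaks and a carbon-carbon single bond becomes a double bond: this step and the other members of its class, steps that start from one molecule, taken from two public data sets and computed anew, share this pattern of bonds. The class takes in which changing bonds share an atom and leaves out all else in a structure; in size the members go up to 10 non-hydrogen atoms. The reactant `C[CH:3]1[O:8]N[C:4](=O)[CH:6]1C` is an isoxazolidinone, a five-membered ring that runs from C3 through O8, a nitrogen bearing hydrogen, the carbonyl carbon C4 and C6, and closes back onto C3. C3 bears a methyl group and a hydrogen. C6 also bears a methyl group and a hydrogen, and it is bonded to C3 and C4. C4 carries the carbonyl oxygen and the ring nitrogen, and O8 is bonded to that nitrogen. O8 and C4 are both attached to the one nitrogen. The ring comes apart into two molecules. At the saddle point the reacting atoms form a ring of four atoms. One product is `C/[CH:3]=[CH:6]\C`, a butene in which C3-C6 has risen to a double bond, with the two methyl groups cis across it. The other is `O=[C:4]1N[O:8]1`, with a new three-membered ring of C4, O8 and the nitrogen. Both barriers are electronic energies in the gas phase, counted from the minimum at the reactant end of the path, on geometries from B3LYP-D3(BJ)/def2-SVP. Between M06-2X/def2-TZVP and ωB97M-V/def2-TZVP this step's barrier moves by -1.1 kcal/mol: from 83.4 kcal/mol to 82.3 kcal/mol. Of its class 343 steps are computed alike: for them that move has a median of -2.2 kcal/mol, and eight of ten lie between -3.1 kcal/mol and -0.5 kcal/mol: this step lies inside that span. For a next step of this class computed alike, add the class's median to its barrier at M06-2X/def2-TZVP and allow 1.7 kcal/mol either way for the barrier at ωB97M-V/def2-TZVP: eight of ten or more of the counted steps lay inside. If nothing is added, this step's barrier at M06-2X/def2-TZVP is 1.1 kcal/mol off the one at ωB97M-V/def2-TZVP; once the median is added the distance is 1.1 kcal/mol (the sum: 81.2 kcal/mol): within the allowance. This step is itself among the 343 steps counted.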